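What is the barrier? I turn to the drawing. `[RhH2+:6]<-1<-2(<-[OH]C)(<-[CH:4]([C@@](C)(O)C[C@H](O)/C=C(/CC(=O)C=C(C)C)C)=[CH2:5]1)<-[P:3](C)(C)c1ccccc1[P:1]2(C)C>>[RhH+:6]<-1([C@@H:4]([CH3:5])[C@](O)(C)C[C@H](O)/C=C(\C)CC(=O)C=C(C)C)(<-[P:1](c2ccccc2[P:3]1(C)C)(C)C)<-[OH]C` Rh6 carries H6 and a second hydride. C4-C5 sits side-on. A carbinol carbon hangs on C4, and C5 is the end methylene. P1 and P3 share a benzene ring. What happens here is a hydride shift from a cationic rhodium dihydride to the end carbon of a bound alkene. In the starting complex Rh6 carries bis(dimethylphosphino)benzene and methanol. Behind both energies and geometries stands a neural network potential named OrbMol v2. The whole is a cation with one charge, treated without a counterion. One arrangement of the ligands was computed. The alkene starts lined up with the bond from Rh6 to H6, so no turn is in the barrier.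

A blind forecast came first; it had the kind of step, the drawing and a short note on the start, and no number. The forecaster took the metal for an electron-poor cationic centre under a rigid, strongly donating diphosphine, which left its hydrides labile and the weakly held alkene open to hydride attack. It reasoned that H6 already lay along the alkene, that little reorganisation stood in the way, and that H6 should slide onto C5 through a compact cyclic saddle point while C4 tightened onto Rh6. Methanol it took for a weak spectator that stayed on the metal, and it rated the crowding from the carbinol beside C4 a modest cost, that carbon being already near the metal; the barrier it called low. It weighed a strong carbon-hydrogen bond and a metal-alkyl bond against a metal-hydrogen bond and a side-on alkene hold, and called the step moderately downhill, with an agostic contact from the new methyl group or help from a nearby oxygen winning back part of the loss. A low barrier and a downhill step pointed it to a fairly early saddle point, with hydrogen transfer under way and Rh6-H6 stretched only in part.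

Now the calculation. OrbMol v2 approximates ωB97M-V/def2-TZVPD; a small network trained at this level on similar steps corrected its electronic energies. I take the energies first. Barriers count from the starting form, as gas-phase electronic energy. The step has an activation barrier of 3.7 kcal/mol. The path was traced from a single starting conformer. The guess for the barrier, 6.0 kcal/mol, was 2.3 kcal/mol too high. The second minimum sits 1.1 kcal/mol below the first. For end minus start the guess was -8.0 kcal/mol, 6.9 kcal/mol too low. I also read 4.8 kcal/mol for the reverse step. Electronic energies contain no zero-point energy, and a hydrogen moves in this step.

Now I follow the bonds. C5-H6 forms while Rh6-H6 and Rh6-C5 turn into an agostic contact. Rh6-H6 is 1.58 Å in the starting form, 1.62 Å at the top of the barrier and 1.86 Å in the final form. For Rh6-H6 in the transition state the guess was 1.66 Å, 0.04 Å too long. Rh6-C5 moves from 2.25 Å in the starting form to 2.24 Å at the top of the barrier and to 2.33 Å in the final form. Rh6-C4 is 2.14 Å at the top of the barrier and 2.05 Å in the final form. At the top of the barrier C4-C5 reads 1.42 Å; it is 1.38 Å in the starting form and 1.49 Å in the final form. At the top of the barrier Rh6-P1 reads 2.32 Å; it is 2.37 Å in the starting form and 2.23 Å in the final form. Rh6-P3 is 2.25 Å in the starting form, 2.29 Å at the top of the barrier and 2.34 Å in the final form. In the final form C5-H6 measures 1.18 Å. At the end H6 and C5 are held by Rh6 in an agostic contact, which the drawing omits. The saddle-point length of C5-H6 is left out, as the method fixes it less well. Only this step of the cycle was calculated.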